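Study notes to myself: one saddle point, several barriers, all of them correct. Start from the drawing. In `c1ccc([C:1]#[N+:9][S-:8])cc1` the phenyl ring sits on C1, and N9 stands between C1 and the terminal S8. N9 carries the formal positive charge and S8 the formal negative one. In `CC(=O)[C:2](C)=[CH2:7]` C7 is a plain methylene end, while its neighbour in the double bond, C2, bears a methyl group and an acetyl group. The product is `CC(=O)[C@:2]1(C)[S:8][N:9]=[C:1](c2ccccc2)[CH2:7]1`. It holds a five-membered ring. Two bonds form, C1-C7 and S8-C2, while C7-C2 drops to a single bond and C1-N9 drops from a triple to a double bond. The step drawn here, read from left to right, is a 1,3-dipolar cycloaddition of a nitrile sulfide to an alkene. The transition state is s-cis: the oxygen of the carbonyl group on C2 stands on the same side of its bond to C2 as the double bond C7-C2.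

So what do I write down as the barrier? How high is it, where does the count start, how far does the number move with the level of theory, and what does a continuum solvent do to it?

The convention for these notes: energies are given in electronic energy at ωB97M-V/def2-TZVP//B3LYP-D3(BJ)/def2-SVP in the gas phase and a barrier is counted from the separated molecules, unless something else is named. On that footing the saddle point stands at a 7.8 kcal/mol barrier at ωB97M-V/def2-TZVP//B3LYP-D3(BJ)/def2-SVP in the gas phase, in electronic energy, above the separated molecules.

The two partners also form a complex, the minimum at the reactant end of the path, and that minimum is a starting point of its own. The same saddle point stands at a 15.3 kcal/mol barrier at ωB97M-V/def2-TZVP//B3LYP-D3(BJ)/def2-SVP in the gas phase, in electronic energy, above the complex of the two partners. The two zeros can also be set against each other directly: counted from the complex of the two partners the barrier in electronic energy at B3LYP-D3(BJ)/def2-SVP in the gas phase is 10.5 kcal/mol higher than counted from the separated molecules. The depth of the complex is no sharp number here: in a double-zeta basis close partners borrow each other's basis functions, and that lowers both the complex and the transition state by a few kcal/mol against the separated molecules.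

Next comes the level of theory, with the geometries left untouched. Side by side, on the geometries optimised at B3LYP-D3(BJ)/def2-SVP, the saddle point's and those of the minima on both sides, the barrier in electronic energy above the separated molecules in the gas phase comes to 2.3 kcal/mol at B3LYP-D3(BJ)/def2-SVP, 8.2 kcal/mol at M06-2X/6-311+G(d,p), 6.7 kcal/mol at ωB97X-D/def2-SVP, 9.8 kcal/mol at ωB97X-D/def2-TZVP and 7.8 kcal/mol at ωB97M-V/def2-TZVP. What does each level do against the one that made the geometries? With B3LYP-D3(BJ)/def2-SVP as the reference, M06-2X/6-311+G(d,p)//B3LYP-D3(BJ)/def2-SVP gives a barrier, counted from the separated molecules, that is 5.9 kcal/mol higher, in electronic energy in the gas phase. Keeping that reference, with B3LYP-D3(BJ)/def2-SVP as the reference, ωB97X-D/def2-SVP//B3LYP-D3(BJ)/def2-SVP gives a barrier, counted from the separated molecules, that is 4.4 kcal/mol higher, in electronic energy in the gas phase. For the larger basis of the same functional, with B3LYP-D3(BJ)/def2-SVP as the reference, ωB97X-D/def2-TZVP//B3LYP-D3(BJ)/def2-SVP gives a barrier, counted from the separated molecules, that is 7.5 kcal/mol higher, in electronic energy in the gas phase.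

Last question on the barrier: what happens once a continuum surrounds the molecules? Going from the gas phase to a conductor-like polarizable continuum model of acetonitrile at B3LYP-D3(BJ)/def2-SVP, in electronic energy, raises the barrier, counted from the separated molecules, by 1.8 kcal/mol. Switching the model, going from the gas phase to the SMD (solvation model based on density) continuum model of acetonitrile at B3LYP-D3(BJ)/def2-SVP, in electronic energy, raises the barrier, counted from the separated molecules, by 2.4 kcal/mol. Then the other solvent, also in two models. Going from the gas phase to a conductor-like polarizable continuum model of toluene at B3LYP-D3(BJ)/def2-SVP, in electronic energy, moves the barrier, counted from the separated molecules, by 0.9 kcal/mol: the two values count as about the same. Switching the model again, going from the gas phase to the SMD (solvation model based on density) continuum model of toluene at B3LYP-D3(BJ)/def2-SVP, in electronic energy, raises the barrier, counted from the separated molecules, by 2.2 kcal/mol.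

Where does the step lead? The step shows a reaction energy of -32.2 kcal/mol at B3LYP-D3(BJ)/def2-SVP in the gas phase, in electronic energy, between the minima at the two ends of the path. The calculation also gives a reaction energy of -42.5 kcal/mol at ωB97M-V/def2-TZVP//B3LYP-D3(BJ)/def2-SVP in the gas phase, in electronic energy, between the minima at the two ends of the path.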